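The bonds to be made and broken, named by atom label, can be read from this drawing: `CC(C)(C)O[C:5](/[CH:4]=[CH:6]\[CH:7]=[CH:1]\C)=[C:8]=O>>CC(C)(C)O[C:5]1=[CH:4][CH:6]=[CH:7][C@@H:1](C)[C:8]1=O`. The step drawn here, read from left to right, is a six-electron ring closure of a dienylketene to a cyclohexa-2,4-dienone.

One new single bond has to be made, C8-C1, and it closes the ring; no link between two atoms is lost outright. The other changes are changes of bond type. C8-C5 drops to a single bond, C4-C6 drops to a single bond, and C7-C1 drops to a single bond. C5-C4 rises to a double bond, and C6-C7 rises to a double bond.

The reactant is an open-chain ketene, with C8 double-bonded to its oxygen and to C5. C5 carries a tert-butoxy group through its oxygen. The chain of C4, C6, C7 and C1 hangs from C5, with its double bonds at C4-C6 and C7-C1. At the other end of that chain, C1 carries a methyl group and one hydrogen. The product is a cyclic ketone with a six-membered ring of carbon atoms. In it, C8 is the ketone carbon, bonded to C5 and C1, and C1 is a stereocentre, drawn as a single configuration.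

Each reaction energy is taken between the reactant and the product, each at its lowest located minimum; the two levels differ in how the energy is computed, not in the structures: the geometries are those of B3LYP-D3(BJ)/def2-SVP; all energies are electronic energies in the gas phase. From M06-2X/def2-TZVP to ωB97M-V/def2-TZVP this step's reaction energy goes from -31.4 kcal/mol to -33.2 kcal/mol; that is a shift of -1.8 kcal/mol. Over 127 counted steps of this class, the shift has its median at -2.3 kcal/mol; -3.1 kcal/mol to -1.8 kcal/mol holds eight of ten; this step, one of those counted, lies at the upper end of that span. On a further step of the class, the class's rule gives that step's reaction energy at ωB97M-V/def2-TZVP as the one at M06-2X/def2-TZVP less 2.3 kcal/mol, usually to within 0.8 kcal/mol, as far as that span reaches from the median; it is the shift's spread that the margin measures: how near either level comes to the true value is another matter. On this step: -31.4 kcal/mol less 2.3 kcal/mol gives -33.7 kcal/mol, against -33.2 kcal/mol at ωB97M-V/def2-TZVP; the two values lie 0.5 kcal/mol apart, inside the margin.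

How often such an estimate holds was counted on some computed cases of the class; for further cases it may hold less often.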